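As drawn, the reaction `C[C:3](=[CH2:5])[C:1](c1ccc(F)cc1)=[N+:8]=[N-:9]>>C[C:3]1=[C:1](c2ccc(F)cc2)[N:8]=[N:9][CH2:5]1` carries a para-fluorophenyl group on C1, a methyl group on C3 and two hydrogens on C5, the methylene end of the alkene. The step drawn here, read from left to right, is a 1,5-electrocyclisation of a vinyldiazo compound to a 3H-pyrazole.

The reactant, `[CH2:5]=[C:3](C)[C:1](=[N+:8]=[N-:9])c1ccc(F)cc1`, has an open chain of five atoms running from C5 through C3 and C1 to N8 and the terminal nitrogen N9. C5 and C3 are the alkene carbons, and C1 is the diazo carbon. The diazo unit carries formal charges, plus on N8 and minus on N9.

The product, `C[C:3]1=[C:1](c2ccc(F)cc2)[N:8]=[N:9][CH2:5]1`, has a five-membered ring and bears no formal charges. One bond is new on the product side: C5-N9 forms, and it joins the two ends of the chain. No bond is gone outright, since every other pair of atoms bonded on the left remains bonded on the right. C5-C3 drops to a single bond, and C3-C1 rises to a double bond. The carbon-nitrogen bond at the diazo carbon is drawn double in the reactant and single in the product. C5, an alkene carbon in the reactant, is the one saturated carbon of the ring in the product.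

The geometries, the harmonic frequencies and the energies all come from one level, B3LYP-D3(BJ)/def2-SVP in the gas phase; both reaction energies are taken between the reactant and the product, each at its lowest located minimum, the reactant side's energy being taken off the product side's; the class is one in which one molecule becomes another; 298.15 K, every species an ideal gas at 1 atm. The electronic reaction energy of this step, -11.1 kcal/mol, becomes -9.2 kcal/mol in free energy: the correction amounts to +1.9 kcal/mol. The number of molecules stays the same, so translation and nearly all rotation carry over: the entropy term alone comes to +1.3 kcal/mol; beside the entropy term stands +0.6 kcal/mol of zero-point energy and thermal enthalpy. Taking every class together, over 14,077 computed steps in which one molecule becomes another, none larger than 26 non-hydrogen atoms, 0.0 kcal/mol is the median correction, and from -1.7 kcal/mol to +2.8 kcal/mol lie four in five; for a step whose class is not counted, that gives: the electronic reaction energy as it stands, margin 2.8 kcal/mol. In this one class 97 steps are counted: median correction +1.8 kcal/mol, four fifths of them between +1.0 kcal/mol and +2.4 kcal/mol; this step lies inside that range. With the class known, add 1.8 kcal/mol to a further step's electronic reaction energy to get the one in free energy, with a margin of 0.8 kcal/mol (how far that range reaches from its median); it is the correction's spread that the margin measures: how accurate the reaction energy is at this level is another matter. This step by the coarser rule: -11.1 kcal/mol unchanged, against -9.2 kcal/mol from the calculation, a gap of 1.9 kcal/mol, inside that rule's margin of 2.8 kcal/mol. The class's rule, worked likewise: -11.1 kcal/mol plus 1.8 kcal/mol gives -9.3 kcal/mol, 0.1 kcal/mol from the computed -9.2 kcal/mol, inside the class's margin of 0.8 kcal/mol; the nearer estimate is the class's.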